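Three groups sit on the reacting atoms of `C/[CH:7]=[CH:1]\[C:5](N)=[CH:4]\C>>C[CH:7]1[CH:1]=[C:5](N)[CH:4]1C`: an amino group on C5 and a methyl group on each of C4 and C7, with one hydrogen on C1. A carbon-carbon bond forms, a carbon-carbon single bond becomes a double bond and two carbon-carbon double bonds become single bonds: this step and the other members of its class, steps that start from one molecule, taken from a public data set and computed anew, share this pattern of bonds. For the class it counts which bonds change and which of them share an atom, nothing else in the molecule; no member has more than 10 non-hydrogen atoms.

The reactant `C/[CH:7]=[CH:1]\[C:5](N)=[CH:4]\C` is an open-chain conjugated diene with the reacting carbons in a row, C7, C1, C5, C4: C5-C1 is drawn as the single bond between the double bonds C1-C7 and C5-C4. The double bond between C7 and C1 is drawn with its methyl group cis to C5; the one between C5 and C4 is drawn with its methyl group trans to C1. No bond joins the chain ends C4 and C7 in the reactant. In the step the new bond C4-C7 forms, C1-C7 drops to a single bond, C5-C4 drops to a single bond, and C5-C1 rises to a double bond. The product `C[CH:7]1[CH:1]=[C:5](N)[CH:4]1C` is a cyclobutene, a four-membered carbon ring closed by C4-C7: its double bond C5-C1 has the amino group on C5 and a hydrogen on C1, and the saturated ring carbons C4 and C7 each bear a methyl group and a hydrogen.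

Gas phase, electronic energies, barriers from the minimum at the reactant end of the path; the geometries come from B3LYP-D3(BJ)/def2-SVP. The barrier of this step: 44.2 kcal/mol at M06-2X/def2-TZVP; 42.9 kcal/mol at ωB97M-V/def2-TZVP; the move, -1.3 kcal/mol. For that change the class's median is -1.5 kcal/mol over 388 steps computed alike; eight of ten lie between -1.9 kcal/mol and -1.1 kcal/mol; this step lies inside that span. Take the barrier at M06-2X/def2-TZVP of a next step computed alike and add the median of its class; the barrier at ωB97M-V/def2-TZVP should lie within 0.4 kcal/mol of that: it held in eight of ten or more of these steps. If nothing is added, this step's barrier at M06-2X/def2-TZVP is 1.3 kcal/mol off the one at ωB97M-V/def2-TZVP; the sum with the median, 42.7 kcal/mol, is 0.2 kcal/mol off, within the allowance. The 388 steps counted include this step.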